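What can be trusted before any energy is known? Only the drawing: `CC(=O)/[CH:5]=[N+:3](/C)[O-:8].CC(=O)N[C:7](C)=[CH2:9]>>CC(=O)N[C@@:7]1(C)[C@@H:5](C(C)=O)[N:3](C)[O:8][CH2:9]1`. C5 bears an acetyl group and a hydrogen and is double-bonded to N3, which carries a methyl group and O8. N3 has a formal positive charge and O8 a formal negative one. C7 bears a methyl group and an acetamido group and is double-bonded to C9, a methylene end. Two bonds form, C5-C7 and O8-C9. C5-N3 drops to a single bond, and C7-C9 drops to a single bond. The product holds a five-membered ring.

As drawn, from left to right, this step is a 1,3-dipolar cycloaddition of a nitrone to an alkene.

What could one foresee from this alone? The acetyl group on C5 should draw density out of the nitrone. The nitrogen on C7 should push density into the alkene and make C9 the end that seeks C5. The forecaster reasoned that joining C5 to C7 would run against that polarization. It reasoned that this orientation and the new fully substituted carbon at C7 would put the barrier above that of a well-matched pairing. The forecaster expected the exchange of pi bonds for two new sigma bonds to be strongly downhill, with the lost conjugation of the enamide offsetting some of it.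

How high is the climb, then? The terms need fixing first: what follows is electronic energy at ωB97M-V/def2-TZVP on geometries from B3LYP-D3(BJ)/def2-SVP in the gas phase, with each barrier counted from the complex of the two partners, wherever nothing else is named. For this saddle point the calculation gives a 29.2 kcal/mol barrier at ωB97M-V/def2-TZVP//B3LYP-D3(BJ)/def2-SVP in the gas phase, in electronic energy, above the complex of the two partners. The blind forecast of 19.0 kcal/mol for the barrier in electronic energy above the complex of the two partners at ωB97M-V/def2-TZVP//B3LYP-D3(BJ)/def2-SVP in the gas phase proved 10.2 kcal/mol too low.

Is that bare figure the barrier one should quote? Zero-point energy is the first thing to ask about, and it brings a 29.0 kcal/mol barrier at ωB97M-V/def2-TZVP//B3LYP-D3(BJ)/def2-SVP in the gas phase, in electronic energy with zero-point energy, above the complex of the two partners. Enthalpy comes next, with a 28.0 kcal/mol barrier at ωB97M-V/def2-TZVP//B3LYP-D3(BJ)/def2-SVP in the gas phase, in enthalpy, above the complex of the two partners. The harmonic treatment of free energy yields a 31.2 kcal/mol barrier at ωB97M-V/def2-TZVP//B3LYP-D3(BJ)/def2-SVP in the gas phase, in free energy (harmonic, 1 atm), above the complex of the two partners. Treating the low modes after Grimme yields a 30.4 kcal/mol barrier at ωB97M-V/def2-TZVP//B3LYP-D3(BJ)/def2-SVP in the gas phase, in free energy (low modes after Grimme, 1 atm), above the complex of the two partners.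

One choice remains open. A standard state fixes the reference concentration of each dissolved species, the amount per volume at which its free energy is counted. On that footing the harmonic treatment has a 31.2 kcal/mol barrier at ωB97M-V/def2-TZVP//B3LYP-D3(BJ)/def2-SVP in the gas phase, in free energy (harmonic, 1 M), above the complex of the two partners. The Grimme treatment has a 30.4 kcal/mol barrier at ωB97M-V/def2-TZVP//B3LYP-D3(BJ)/def2-SVP in the gas phase, in free energy (low modes after Grimme, 1 M), above the complex of the two partners.

What happens if the same geometries meet other levels? Side by side, the barrier in electronic energy above the complex of the two partners in the gas phase, always with the saddle point and the minima on both sides as optimised at B3LYP-D3(BJ)/def2-SVP, comes to 26.4 kcal/mol at B3LYP-D3(BJ)/def2-SVP, 24.7 kcal/mol at PBE0-D3(BJ)/def2-SVP, 29.9 kcal/mol at ωB97X-D/6-311+G(d,p) and 29.2 kcal/mol at ωB97M-V/def2-TZVP. How far does each move from the level of the geometry? From B3LYP-D3(BJ)/def2-SVP to PBE0-D3(BJ)/def2-SVP//B3LYP-D3(BJ)/def2-SVP the barrier, counted from the complex of the two partners, falls by 1.7 kcal/mol; both barriers are in electronic energy in the gas phase. From B3LYP-D3(BJ)/def2-SVP to ωB97X-D/6-311+G(d,p)//B3LYP-D3(BJ)/def2-SVP the barrier, counted from the complex of the two partners, rises by 3.5 kcal/mol; both barriers are in electronic energy in the gas phase.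

And a surrounding medium? Going from the gas phase to a conductor-like polarizable continuum model of acetonitrile at B3LYP-D3(BJ)/def2-SVP, in electronic energy, lowers the barrier, counted from the complex of the two partners, by 1.1 kcal/mol. Going from the gas phase to the SMD (solvation model based on density) continuum model of acetonitrile at B3LYP-D3(BJ)/def2-SVP, in electronic energy, moves the barrier, counted from the complex of the two partners, by 0.9 kcal/mol: the two values count as about the same. Going from the gas phase to a conductor-like polarizable continuum model of toluene at B3LYP-D3(BJ)/def2-SVP, in electronic energy, moves the barrier, counted from the complex of the two partners, by 0.5 kcal/mol: the two values count as about the same. Going from the gas phase to the SMD (solvation model based on density) continuum model of toluene at B3LYP-D3(BJ)/def2-SVP, in electronic energy, moves the barrier, counted from the complex of the two partners, by 0.4 kcal/mol: the two values count as about the same.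

Where does the step lead? The path ends with a reaction energy of -6.0 kcal/mol at B3LYP-D3(BJ)/def2-SVP in the gas phase, in electronic energy, between the minima at the two ends of the path. The calculation also has a reaction energy of -16.2 kcal/mol at ωB97M-V/def2-TZVP//B3LYP-D3(BJ)/def2-SVP in the gas phase, in electronic energy, between the minima at the two ends of the path. The blind forecast of -26.0 kcal/mol for the reaction energy in electronic energy between the minima at the two ends of the path at ωB97M-V/def2-TZVP//B3LYP-D3(BJ)/def2-SVP in the gas phase proved 9.8 kcal/mol too low.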